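Let us put the reaction on the board: `CC(=O)c1ccc([C@@:5]2(C(F)(F)F)[CH2:2][C:3](=O)[O:7]2)cc1>>CC(=O)c1ccc([C:5](C(F)(F)F)=[O:7])cc1.O=[C:3]=[CH2:2]`. The step drawn here, read from left to right, is a [2+2] cycloreversion of a beta-lactone to a ketene and a carbonyl compound.

The forecaster reasoned that a four-membered ring opening into two stable fragments should be a favourable change. It reasoned that the products should lie much lower in energy, and that the transition state should therefore come early. It expected both breaking bonds to be stretched at that point, with the breaking still short of complete. It judged that the energy released and the stability of the products should hold the barrier down.

Let us slow down and read what is on the board. The lactone ring in the drawing has four members. Going round it we meet C5, C2, C3 and O7. C5 carries the trifluoromethyl group and an aryl ring, and that aryl ring bears an acetyl group in the para position. C2 is a methylene carbon. C3 is the carbonyl carbon of the lactone, and O7 is the ring oxygen joining C3 back to C5. Across the arrow, C2-C5 breaks and O7-C3 breaks. C5-O7 rises to a double bond, which gives the ketone. C2-C3 rises to a double bond, which gives ketene. The oxygen outside the ring stays on C3, and it ends up as the oxygen of ketene. The trifluoromethyl group and the aryl ring stay on C5, and the acetyl group stands unchanged on both sides of the arrow.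

The forecaster reasoned that C5 would develop positive character as C2-C5 stretched. It expected the aryl ring to offer some help by conjugation. It argued that the trifluoromethyl group would oppose that charge by induction, and that the para acetyl group would weaken the help from the ring. It concluded that the carbon-carbon cleavage should be the more reluctant of the two bond breakings. It expected C2-C5 to be the more stretched bond at the transition state, and it expected O7-C3 to be the less elongated one.

Now we turn to the calculation. What do we want from it? We want the lengths of the two ring bonds at the saddle point, the bonding that remains in them, and the height of the climb. We begin with the ring as drawn, which has a C2-C5 distance of 1.55 Å at the reactant end of the path and an O7-C3 distance of 1.38 Å. Moving to the saddle point, the optimised structure has a C2-C5 distance of 2.21 Å at the transition state. The forecast of 2.15 Å for C2-C5 was 0.06 Å too short, which counts as a hit. Its partner in the ring shows an O7-C3 distance of 1.84 Å. The forecast of 1.85 Å for O7-C3 was 0.01 Å too long, which counts as a hit.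

A saddle point needs a motion that crosses it, and here the structure has a single imaginary frequency of 556i cm-1. Within that motion, C2-C5 makes up 32% of the stretching of the two breaking bonds in the imaginary mode. The remainder is the other bond: O7-C3 makes up 68% of the stretching of the two breaking bonds in the imaginary mode.

Lengths alone leave us guessing at the bonding, so we want a measure of it on the board. The bond orders are of Wiberg's kind, in the IAO basis and the charges are IAO charges, at B3LYP-D3(BJ)/def2-SVP. What remains in the two ring bonds at the saddle point is a bond order of 0.36 for C2-C5 at the transition state and a bond order of 0.40 for O7-C3. The other pair of bonds on our list stands at a bond order of 1.35 for C2-C3 and a bond order of 1.33 for C5-O7.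

Let us write the charges beside the bonds, each atom at both places. Starting at the methylene carbon, we have C2 with a charge of -0.33 e at the reactant end of the path and C2 with a charge of -0.43 e at the transition state. Its former ring neighbour gives C5 with a charge of 0.18 e at the reactant end of the path and C5 with a charge of 0.29 e at the transition state. The ring oxygen has O7 with a charge of -0.36 e at the reactant end of the path and O7 with a charge of -0.45 e at the transition state. The carbonyl carbon has C3 with a charge of 0.53 e at the reactant end of the path and C3 with a charge of 0.49 e at the transition state.

We can now lay the bond orders against where they are headed. C2-C5 has covered 64% of the way to its product bond order. O7-C3 has covered 61% of the way to its product bond order. At the transition state, C2-C5 and O7-C3 are about equally far along, and the two breaking bonds have made 62% of their change in bond order on average at the transition state. The pair also comes with a synchronicity of 0.98 at the transition state. Along the path the bonds change in one stage. The blind forecast that the transition state would be early does not hold: this is a late transition state.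

That leaves the energies, and we need the convention on the board. The level is B3LYP-D3(BJ)/def2-TZVP//B3LYP-D3(BJ)/def2-SVP in the gas phase and the energies are given in electronic energy, unless something else is named; a barrier is counted from the minimum at the reactant end of the path. For the two products we have a reaction energy in electronic energy between the minima at the two ends of the path at B3LYP-D3(BJ)/def2-TZVP//B3LYP-D3(BJ)/def2-SVP in the gas phase that comes to 20.7 kcal/mol. The blind forecast that the products would lie much lower in energy does not hold at this level: in electronic energy they lie above the lactone. The climb to the saddle point comes out as a 50.3 kcal/mol barrier in electronic energy above the minimum at the reactant end of the path at B3LYP-D3(BJ)/def2-TZVP//B3LYP-D3(BJ)/def2-SVP in the gas phase. The blind forecast of 38.0 kcal/mol for the barrier in electronic energy above the minimum at the reactant end of the path at B3LYP-D3(BJ)/def2-TZVP//B3LYP-D3(BJ)/def2-SVP in the gas phase was 12.3 kcal/mol too low. On the same geometries the more reliable ωB97M-V/def2-TZVP gives this step a barrier of 58.5 kcal/mol and a reaction energy of +28.6 kcal/mol.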